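How high is the barrier of this reaction, and which bonds take part in it: `C1CCC([C@H:8]2[CH:3]=[CH:7][CH2:9]2)C1>>C1CCC(/[CH:8]=[CH:3]/[CH:7]=[CH2:9])C1`?

Start with the bonds to be made and broken: C8-C9 is the one bond that breaks, and the three others that change, C8-C3, C7-C9 and C3-C7, all join atoms already bonded to each other.

The step drawn here, read from left to right, is an electrocyclic ring opening of a cyclobutene.

Read the reactant from its ring. Four carbons, C8, C3, C7 and C9, make up a four-membered ring, and a cyclopentyl ring hangs on it as its one substituent. C8 is the ring carbon that bears this group. It holds one hydrogen, the cyclopentyl ring, C3 and C9, which makes four different neighbours, and the structure is drawn with a defined configuration at this carbon. C3 and C7 are joined by the ring's double bond, and each of them carries one hydrogen. C9 is a methylene carbon with two hydrogens, and its single bond to C8 closes the ring. The cyclopentyl ring is saturated, with five carbons and no labels, and every bond in it is the same on both sides of the arrow.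

Now take the changes one at a time. C8-C9 breaks, and the four-membered ring is lost with it. C8-C3 rises to a double bond. C7-C9 rises to a double bond. C3-C7 drops to a single bond.

The product is an open chain of the four labelled carbons, a diene attached to the cyclopentyl ring. Its new double bond C8-C3 is drawn trans, and C8 now bears one hydrogen and the cyclopentyl ring. C3 and C7 keep one hydrogen each, and C9 is a terminal methylene carbon.

Both barriers count from the reactant at its lowest located minimum, at B3LYP-D3(BJ)/def2-SVP, with geometries and harmonic frequencies of that level, as an ideal gas at 298.15 K and 1 atm; in this class one molecule passes through the saddle point. From electronic to Gibbs free energy a barrier adds three changes: zero-point energy, thermal enthalpy, and entropy times minus the temperature. 33.8 kcal/mol in electronic energy, 32.6 kcal/mol in free energy: a correction of -1.2 kcal/mol. In the 208 reactions counted for this class the median correction is -1.8 kcal/mol, four in five from -2.5 kcal/mol to -1.3 kcal/mol; here it lies over that range. What to try on a further reaction of the class: take off 1.8 kcal/mol, allow a margin of 0.7 kcal/mol; at least four cases in five stayed inside that. What the median correction gives here, 32.0 kcal/mol, misses the computed 32.6 kcal/mol by 0.6 kcal/mol: inside the margin; the margin is the longer of that range's two sides from the median, so a reaction beyond the end nearer the median can still lie inside it.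

How often such an estimate holds was counted on some computed cases of the class; for further cases it may hold less often.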